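What can be read off the two partners before any number is asked for? The dipole `CCC[C:8]#[N+:7][S-:2]` has a propyl chain on C8, N7 in the middle, and S2 at the other end, bearing the formal negative charge and no substituent. The alkene `[CH2:6]=[CH:1]c1ccoc1` has a furan ring on C1, while C6 is a bare methylene end. Two new bonds must join these ends, and there are two ways to pair them.

The substituted carbon at sulfur path is `CCC[C:8]#[N+:7][S-:2].c1cc([CH:1]=[CH2:6])co1>>CCC[C:8]1=[N:7][S:2][C@@H:1](c2ccoc2)[CH2:6]1`: C8-C6 forms, S2-C1 forms, C8-N7 drops to a double bond, and C6-C1 drops to a single bond. The substituted carbon at carbon path is `CCC[C:8]#[N+:7][S-:2].c1cc([CH:1]=[CH2:6])co1>>CCC[C:8]1=[N:7][S:2][CH2:6][C@@H:1]1c1ccoc1`: C8-C1 forms, S2-C6 forms, C8-N7 drops to a double bond, and C1-C6 drops to a single bond. Either way the product holds a five-membered ring, `CCCC1=NS[C@@H](c2ccoc2)C1` on one path and `CCCC1=NSC[C@@H]1c1ccoc1` on the other. What differs is where the furan ring ends up: next to sulfur, or next to the carbon that bears the propyl chain.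

Which pairing would come with the lower barrier? A forecaster who saw no number offered an answer. The forecaster reasoned that the furan ring would polarize density toward the unsubstituted end of the alkene. It expected C6 to carry the larger coefficient in the occupied frontier orbital. It thought the empty frontier orbital of the dipole would have its larger lobe on C8. The forecaster argued that the alkene would act as donor and the dipole as acceptor, and that this interaction would pair C8 with C6 and S2 with C1. It reasoned that the furyl-bearing carbon would sit at little cost beside S2, while beside C8 it would meet the propyl chain. The forecaster expected that the substituted carbon at sulfur path would have the lower barrier. It judged that the alkene was not strongly polarized, and it expected a moderate gap between the two.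

Unless something else is named, an energy here is an electronic energy at ωB97M-V/def2-TZVP on geometries from B3LYP-D3(BJ)/def2-SVP in the gas phase, and a barrier is counted from the separated molecules. The blind forecast that the substituted carbon at sulfur path would have the lower barrier does not hold: the barrier in electronic energy above the separated molecules at ωB97M-V/def2-TZVP//B3LYP-D3(BJ)/def2-SVP in the gas phase on the substituted carbon at carbon path, 6.9 kcal/mol, is lower than that on the substituted carbon at sulfur path, 9.5 kcal/mol. As for the margin, the blind forecast of 2.0 kcal/mol for the gap by which the substituted carbon at sulfur path would lie below the other, both barriers taken in electronic energy above the separated molecules at ωB97M-V/def2-TZVP//B3LYP-D3(BJ)/def2-SVP in the gas phase, came out 4.6 kcal/mol too large.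

What do the two saddle points look like? Bond orders are Wiberg bond orders in the IAO basis, at B3LYP-D3(BJ)/def2-SVP. How long are the two new bonds on the substituted carbon at sulfur path? The optimised structure has C8-C6 at 2.18 Å and S2-C1 at 2.93 Å at the transition state of the substituted carbon at sulfur path. How much of the bonding is in place there? The two forming bonds have made 26% of their change in bond order on average. The same two questions go to the other pairing, where the calculation has C8-C1 at 2.24 Å and S2-C6 at 2.62 Å at the transition state of the substituted carbon at carbon path. The two forming bonds have made 31% of their change in bond order on average.

What does this come to between the two paths? The substituted carbon at carbon path is favoured over the substituted carbon at sulfur path, of the paths computed. In figures, the barrier in electronic energy above the separated molecules at ωB97M-V/def2-TZVP//B3LYP-D3(BJ)/def2-SVP in the gas phase of the substituted carbon at carbon path lies 2.6 kcal/mol below that of the substituted carbon at sulfur path.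

What sets the two saddle points apart? How evenly are the two new bonds made? The synchronicity at the transition state of the substituted carbon at carbon path, 0.95, is larger than that at the transition state of the substituted carbon at sulfur path, 0.82. Looking at the substituted carbon at carbon path alone, S2-C6 and C8-C1 are about equally far along at the transition state of the substituted carbon at carbon path. Where do the saddle points sit between reactants and products? The transition state is early in both paths. Could the products themselves separate the paths? The reaction energy in electronic energy between the separate, relaxed molecules of the two sides at ωB97M-V/def2-TZVP//B3LYP-D3(BJ)/def2-SVP in the gas phase on the substituted carbon at sulfur path, -48.4 kcal/mol, and that on the substituted carbon at carbon path, -48.8 kcal/mol, are about the same. And what do the two barriers look like with the method used for the geometries? The barrier in electronic energy above the separated molecules at B3LYP-D3(BJ)/def2-SVP in the gas phase on the substituted carbon at sulfur path, 3.7 kcal/mol, is higher than that on the substituted carbon at carbon path, 2.3 kcal/mol.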